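What sits on the carbons that react? In the chlorinated ketene `O=[C:6]=[CH:5]Cl`, C5 carries one chlorine and one hydrogen, and its neighbour C6 carries the ketene oxygen and nothing else. In the other ketene, `CC[C:8](C)=[C:2]=O`, C8 carries an ethyl group and a methyl group, and its neighbour C2 carries the ketene oxygen and nothing else. Each molecule therefore has a substituted end and a carbonyl end.

Which atoms join? The reaction as drawn is `O=[C:6]=[CH:5]Cl.CC[C:8](C)=[C:2]=O>>CC[C@:8]1(C)[C:6](=O)[C@H:5](Cl)[C:2]1=O`. The substituted end of each ketene bonds to the carbonyl end of the other: C5-C2 forms, and C6-C8 forms. That pairing puts each carbonyl carbon between two substituted carbons.

What ring results? The product is a four-membered ring of carbon atoms, running C8, C6, C5, C2 and back to C8. The two carbonyl groups, at C6 and C2, stand opposite each other across it, and so do the two substituted carbons, C5 and C8. C5 keeps its chlorine and its hydrogen, C8 keeps its ethyl and methyl groups, and both are stereocentres as drawn.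

What becomes of the double bonds? C5-C6 drops to a single bond, and C8-C2 drops to a single bond. Both carbon-oxygen double bonds stand on both sides of the arrow. C6 and C2 each go from two neighbours to three, and C5 and C8 each go from three neighbours to four. All of these changes belong to the same step, which passes through one saddle point.

How high is the barrier to that saddle point? No structure was relaxed in a solvent: each number there rests on single points at the gas-phase geometries and is set against the gas phase; energies are electronic, at B3LYP-D3(BJ)/def2-SVP, the barrier counted from the complex of the two partners; 0.5 kcal/mol or less counts as about the same. The calculation gives this step a barrier of 22.7 kcal/mol in the gas phase. In acetonitrile the conductor-like model lowers the barrier by 3.9 kcal/mol and SMD lowers it by 4.2 kcal/mol. In toluene the conductor-like model lowers the barrier by 2.0 kcal/mol and SMD lowers it by 2.1 kcal/mol. Acetonitrile leaves the barrier 1.9 kcal/mol below where toluene leaves it, both in the conductor-like model.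

The charges are IAO charges. The labelled atoms are C5 and C6 of the chlorinated ketene and C8 and C2 of the other ketene; C5-C2 and C6-C8 form at them, C5-C6 drops to a single bond, and C8-C2 drops to a single bond. Signs aside, the labelled atoms bear 0.19 e less charge at the transition state than at the reactant end of the path. Of every 100 steps computed alike whose labelled atoms bear over 0.10 e less charge, signs aside, at the transition state, acetonitrile in the conductor-like model lowers the barrier in 31, leaves it about the same in 38 and raises it in 31: this step is one of the 31 with the lower barrier; in SMD acetonitrile lowers this step's barrier.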